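`C[C@H:5]([NH2:6])[C@H:3](N)[C:9](=O)O`

I start with the ring. Four atoms carry every change in this step: C3, C5, N6 and C9, and at the saddle point they form a ring of four atoms.

The reactant is `C[C@H:5]([NH2:6])[C@H:3](N)[C:9](=O)O`. I read it off. C5 bears a methyl group and the amino nitrogen N6. C3 is its neighbour, with an amino group of its own and the carboxyl carbon C9. That gives the chain N6, C5, C3, C9. The two ends of that chain are not bonded.

Now the products. One is `C/[CH:5]=[CH:3]/N`, the other is `O=[C:9](O)[NH2:6]`. In the second, N6 sits on C9. So C9-N6 forms. C9 has left C3, so C3-C9 breaks. N6 has left C5, so C5-N6 breaks. What remains between the two carbons is C3-C5, which rises to a double bond. Two bonds lost, one new bond, one bond changed in order. I commit to that bookkeeping.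

One molecule goes in, two come out. The whole reaction is `C[C@H:5]([NH2:6])[C@H:3](N)[C:9](=O)O>>C/[CH:5]=[CH:3]/N.O=[C:9](O)[NH2:6]`.

Now the questions. How high is the barrier for this exchange? And how much does that number move when the level changes while the geometries stay as they were optimised?

I need a convention before any energy: what follows is electronic energy at B3LYP-D3(BJ)/def2-SVP in the gas phase wherever nothing else is named, with each barrier counted from the minimum at the reactant end of the path.

For the climb at the geometry's own level, the calculation gives a 62.6 kcal/mol barrier in electronic energy above the minimum at the reactant end of the path at B3LYP-D3(BJ)/def2-SVP in the gas phase. For the balance between the two ends it gives a -4.6 kcal/mol reaction energy in electronic energy between the minima at the two ends of the path at B3LYP-D3(BJ)/def2-SVP in the gas phase.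

Next level, same structures, single points only. Here the calculation gives a 66.6 kcal/mol barrier in electronic energy above the minimum at the reactant end of the path at M06-2X/def2-TZVP//B3LYP-D3(BJ)/def2-SVP in the gas phase. As for the shift, set against B3LYP-D3(BJ)/def2-SVP, M06-2X/def2-TZVP//B3LYP-D3(BJ)/def2-SVP raises the barrier, counted from the minimum at the reactant end of the path, by 4.0 kcal/mol, both in electronic energy in the gas phase. The balance of the step comes out as a -1.6 kcal/mol reaction energy in electronic energy between the minima at the two ends of the path at M06-2X/def2-TZVP//B3LYP-D3(BJ)/def2-SVP in the gas phase.

Then the third level. The calculation gives a 65.9 kcal/mol barrier in electronic energy above the minimum at the reactant end of the path at ωB97M-V/def2-TZVP//B3LYP-D3(BJ)/def2-SVP in the gas phase. As for this shift, set against B3LYP-D3(BJ)/def2-SVP, ωB97M-V/def2-TZVP//B3LYP-D3(BJ)/def2-SVP raises the barrier, counted from the minimum at the reactant end of the path, by 3.2 kcal/mol, both in electronic energy in the gas phase. For the two ends of the path it gives a -0.7 kcal/mol reaction energy in electronic energy between the minima at the two ends of the path at ωB97M-V/def2-TZVP//B3LYP-D3(BJ)/def2-SVP in the gas phase.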